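In the reaction drawn as `FC(F)(F)[c:6]1[n:2][n:3][n:8](-c2ccoc2)[n:9]1>>FC(F)(F)[C:6]#[N+:9][N-:8]c1ccoc1.[N:2]#[N:3]`, the five-membered ring of the reactant holds one carbon, C6, and four nitrogens, N2, N3, N8 and N9, and two groups sit on it: a trifluoromethyl group on C6 and a furan ring, joined through one of its carbons, on N8. C6 has N2 and N9 as ring neighbours, and N8 has N3 and N9. N9 therefore stands between the two substituted atoms and carries no group of its own, while N2 and N3 form the adjacent pair on the opposite edge of the ring, also free of substituents.

Across the arrow that pair has left as dinitrogen, `[N:2]#[N:3]`, and what remains is an open chain, `FC(F)(F)[C:6]#[N+:9][N-:8]c1ccoc1`, running from the trifluoromethyl group through C6, N9 and N8 to the furan ring. Two bonds must break for this: C6-N2 and N8-N3, the two ring bonds that tie the pair to the rest of the ring. No bond forms between atoms that were apart in the reactant: every bond of the two products is already present in the ring. The three bonds that survive among the ring atoms are drawn anew. C6-N9 appears as a triple bond in the chain, N2-N3 appears as a triple bond in dinitrogen, and N9-N8 appears as a single bond between a positively charged N9 and a negatively charged N8. One neutral ring thus gives one neutral molecule with separated formal charges and one molecule of dinitrogen. The trifluoromethyl group stays on C6 and the furan ring stays on N8, and the bonds that attach them are absent from the list of changes. How high is the saddle point between these two ends?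

No structure was relaxed in a solvent: each number there rests on single points at the gas-phase geometries and is set against the gas phase; energies are electronic, at B3LYP-D3(BJ)/def2-SVP, the barrier counted from the minimum at the reactant end of the path; 0.5 kcal/mol or less counts as about the same. The calculation finds a barrier of 39.4 kcal/mol in the gas phase for this loss of dinitrogen from the ring. With the conductor-like model, acetonitrile raises the barrier by 2.6 kcal/mol; toluene raises it by 1.5 kcal/mol. With SMD, acetonitrile raises the barrier by 3.8 kcal/mol; toluene raises it by 2.3 kcal/mol. Between the conductor-like model and SMD the barrier differs most for acetonitrile: by 1.2 kcal/mol, SMD's being the higher. The charges are IAO charges. The labelled atoms are the ring atoms C6, N2, N3, N8 and N9 as drawn: C6-N2 and N8-N3 break, and C6-N9, N2-N3 and N8-N9 change in bond order. The labelled atoms bear 0.59 e less charge, whatever its sign, at the transition state than at the reactant end of the path. In every 100 steps computed alike whose labelled atoms bear over 0.10 e less charge, signs aside, at the transition state, acetonitrile in the conductor-like model lowers the barrier in 30, raises it in 35 and leaves it about the same in 35: this step belongs to the 35 with the higher barrier; in SMD acetonitrile raises this step's barrier.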